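`O=c1o[cH:9][cH:4][c:5](C(F)(F)F)[cH:2]1.FC(F)(F)[C:3]#[CH:6]`

Look at what stays the same in both reactions. The partner is the same alkyne, `[CH:6]#[C:3]C(F)(F)F`, with a trifluoromethyl group on C3 and a hydrogen on C6. The other molecule keeps the same six-membered ring, with a ring oxygen and a carbonyl group. C2 and C9 are its reacting carbons in both cases. C2-C6 forms and C9-C3 forms, and a bridged bicyclic product closes. Here it is for the trifluoromethyl member: `O=c1o[cH:9][cH:4][c:5](C(F)(F)F)[cH:2]1.FC(F)(F)[C:3]#[CH:6]>>O=C1O[C@H:9]2[CH:4]=[C:5](C(F)(F)F)[C@@H:2]1[CH:6]=[C:3]2C(F)(F)F`.

What is changed? One group, the one on C5. The methyl member carries a methyl group there in place of the trifluoromethyl group: `C[c:5]1[cH:4][cH:9]oc(=O)[cH:2]1.FC(F)(F)[C:3]#[CH:6]>>C[C:5]1=[CH:4][C@@H:9]2OC(=O)[C@H:2]1[CH:6]=[C:3]2C(F)(F)F`. Where does that group sit relative to the reacting atoms? C5 itself gains no new bond, but it stands next to C2, which does. C9 lies one atom beyond, across C4. You can also read off the drawings that C5-C4 rises to a double bond, while C2-C5 drops to a single bond, C4-C9 drops to a single bond and C3-C6 drops from a triple to a double bond.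

So what do you want to ask? Does the swap on C5 reach the barrier? Does it touch C2-C6, the new bond beside it, in a way that C9-C3 does not share? Does it reach the end of the step?

Take the barrier. Unless something else is named, an energy here is an electronic energy at ωB97M-V/def2-TZVP on geometries from B3LYP-D3(BJ)/def2-SVP in the gas phase, and a barrier is counted from the separated molecules. In the calculation, going from the trifluoromethyl member to the methyl member raises the barrier in electronic energy above the separated molecules at ωB97M-V/def2-TZVP//B3LYP-D3(BJ)/def2-SVP in the gas phase by 1.1 kcal/mol, from 18.6 kcal/mol to 19.7 kcal/mol.

Now go to each member's transition state. The bond orders are of Wiberg's kind, in the IAO basis, at B3LYP-D3(BJ)/def2-SVP. The new bond beside the changed group is C2-C6, and its partner across the ring is C9-C3. Has one of them moved ahead of the other? For the first of our two reactions, at the transition state of the trifluoromethyl member, C2-C6 and C9-C3 are about equally far along. Turning to the second, at the transition state of the methyl member, C2-C6 and C9-C3 are about equally far along.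

And if you set the two members side by side? The two members are about the same in the mean share of their change in bond order that the two forming bonds have made, the share of its change in bond order that C2-C6 has made, the share of its change in bond order that C9-C3 has made and the synchronicity, all at the transition state. Where on the path does the saddle point stand? The calculation places it clearly: the transition state is early in both members.

Where does the step end? The reaction energy in electronic energy between the separate, relaxed molecules of the two sides at ωB97M-V/def2-TZVP//B3LYP-D3(BJ)/def2-SVP in the gas phase for the methyl member, -46.0 kcal/mol, is higher than that for the trifluoromethyl member, -47.1 kcal/mol.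

What about the barriers at the level used for the geometries? The barrier in electronic energy above the separated molecules at B3LYP-D3(BJ)/def2-SVP in the gas phase for the trifluoromethyl member, 14.2 kcal/mol, is lower than that for the methyl member, 15.3 kcal/mol.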